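Nitrogen atoms sit next to the metal in this step: `C[C@@H]1C[C@](C)(S(=O)(=O)c2cc[c:2]([I:3])cc2)c2c(F)ccc(F)c2O1.[Cu:4]<-1([N:1]2C(=O)CCC2)<-[n]2c(cccc2)-c2cccc[n]21>>[Cu:4]<-1([I:3])([c:2]2ccc(cc2)S(=O)(=O)[C@]2(C[C@H](Oc3c(F)ccc(F)c23)C)C)([N:1]2C(CCC2)=O)<-[n]2c(cccc2)-c2[n]1cccc2`. At the start Cu4 bears bipyridine and a deprotonated pyrrolidinone. The bipyridine is attached to Cu4 through both of its ring nitrogens, and the pyrrolidinone is attached through N1, the ring nitrogen beside its carbonyl group. As drawn, the step is an oxidative addition of an aryl halide to a neutral copper complex. The partner is an aryl iodide: I3 sits on C2 of a benzene ring, and a sulfonyl group on that ring links it to a difluorinated chroman, at a ring carbon that also carries a methyl group. Both geometries and energies are those of a neural network potential, OrbMol v2. In the drawing Cu4-C2 and Cu4-I3 form while C2-I3 breaks. The bipyridine and N1 stay on Cu4 in the end drawing, and the sulfonyl group and chroman stay on the aryl ring.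

The drawing leaves some matters open. How are the partners arranged at the outset? The two molecules lie together as one complex at the start. Is the aryl iodide already held by Cu4? At the start the aryl halide lies beside the complex and is not bound to Cu4, so the barrier holds its whole approach. How far has the bond between C2 and I3 stretched? At the top C2-I3 comes to 2.39 Å; it is 2.09 Å at the outset and 3.03 Å at the finish. What do the new bonds to the metal look like? At the top Cu4-C2 is 2.06 Å, at the finish 1.90 Å. Cu4-I3 is 2.55 Å at the top and 2.49 Å at the finish. Which angles describe the shape around Cu4? The angle C2-Cu4-I3 is 61° at the top and 86° at the finish. At the top the angle N1-Cu4-C2 is 93°, at the finish 84°. Does the bond to the pyrrolidinone nitrogen change as well? Cu4-N1 goes from 1.96 Å at the top to 1.89 Å at the finish.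

Now the energies. OrbMol v2 aims to copy ωB97M-V/def2-TZVPD, and a small network taught at that level on similar steps corrected its electronic energies. Which spin state do the points carry? All three points were computed with paired spins, as a singlet. Do the electronic energies include the zero-point term? The electronic energies hold no zero-point energy. Gas-phase electronic energy is meant, counted from the starting form, save where noted. The climb takes a barrier that comes to 27.4 kcal/mol in electronic energy. The start is one located arrangement of the partners, in one conformer, which need not be the lowest. The second minimum sits 21.7 kcal/mol above the first in electronic energy. The thermal terms stem from the potential without the correction. The step then carries a free energy barrier of 26.7 kcal/mol at 298 K and one atmosphere (Grimme's treatment of low modes). In free energy at 298 K, end minus start is 19.9 kcal/mol. One nitrogen of the chelating ligand is held only loosely by copper once this step has ended.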